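What sits on or next to the reacting atoms? The starting triene is `CO/[CH:3]=[CH:8]/[CH:10]=[CH:6]\[CH:9]=[C:7](\OC)[CH3:1]`. C7 bears a methoxy group and the methyl carbon C1, and C3, at the other end of the chain, bears the second methoxy group. The double bonds as drawn are C7-C9, C6-C10 and C8-C3. Which hydrogen moves? H1 on C1, on both paths. Where it lands is the open question, and each path has to be read off its own drawing.

The one-seven hydrogen shift to ZZ-triene is drawn as `CO/[CH:3]=[CH:8]/[CH:10]=[CH:6]\[CH:9]=[C:7](\OC)[CH3:1]>>CO[CH2:3]/[CH:8]=[CH:10]\[CH:6]=[CH:9]/[C:7](OC)=[CH2:1]`. H1-C3 forms and H1-C1 breaks. C1-C7, C9-C6 and C10-C8 rise to double bonds, while C7-C9, C6-C10 and C8-C3 drop to single bonds. The one-five hydrogen shift to EZ-triene is drawn as `CO/C=C/[CH:10]=[CH:6]\[CH:9]=[C:7](\OC)[CH3:1]>>CO/C=C/[CH2:10]/[CH:6]=[CH:9]\[C:7](OC)=[CH2:1]`. H1-C10 forms and H1-C1 breaks. C1-C7 and C9-C6 rise to double bonds, while C7-C9 and C6-C10 drop to single bonds. The fork comes down to one choice of landing site: C3 or C10.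

From the structures alone, what should one look for? The forecaster reasoned that the one-five shift would need a compact and tightly bent transition state. The forecaster thought that the two extra carbons of the one-seven path would let the skeleton twist gently. The forecaster reasoned that the one-seven product would keep its conjugated triene, whereas the one-five product would have its conjugation broken at a saturated C10. The forecaster expected help from the methoxy group on C3 at the end receiving the hydrogen. The forecaster expected that the one-seven path would have the lower barrier and guessed the size of the gap.

Barriers are counted from the reactant at its lowest located minimum; unless something else is named they are given in electronic energy, in the gas phase, at ωB97M-V/def2-TZVP//B3LYP-D3(BJ)/def2-SVP. The blind forecast that the one-seven hydrogen shift to ZZ-triene path would have the lower barrier holds: the barrier in electronic energy above the reactant at its lowest located minimum at ωB97M-V/def2-TZVP//B3LYP-D3(BJ)/def2-SVP in the gas phase on the one-five hydrogen shift to EZ-triene path, 47.5 kcal/mol, is higher than that on the one-seven hydrogen shift to ZZ-triene path, 36.7 kcal/mol. On the size of the gap, the blind forecast of 6.0 kcal/mol for the gap by which the one-seven hydrogen shift to ZZ-triene path would lie below the other, both barriers taken in electronic energy above the reactant at its lowest located minimum at ωB97M-V/def2-TZVP//B3LYP-D3(BJ)/def2-SVP in the gas phase, came out 4.8 kcal/mol too small.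

What does the comparison of the two computed paths come to? In the calculation, the one-seven hydrogen shift to ZZ-triene path is favoured over the one-five hydrogen shift to EZ-triene path, of the paths computed, and the barrier in electronic energy above the reactant at its lowest located minimum at ωB97M-V/def2-TZVP//B3LYP-D3(BJ)/def2-SVP in the gas phase of the one-seven hydrogen shift to ZZ-triene path lies 10.8 kcal/mol below that of the one-five hydrogen shift to EZ-triene path.

Now the two products. The reaction energy in electronic energy between the separate, relaxed molecules of the two sides at ωB97M-V/def2-TZVP//B3LYP-D3(BJ)/def2-SVP in the gas phase on the one-seven hydrogen shift to ZZ-triene path, 10.5 kcal/mol, is higher than that on the one-five hydrogen shift to EZ-triene path, 8.1 kcal/mol.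

What do the two saddle points look like from the inside? Charges are IAO charges and bond orders are Wiberg bond orders in the IAO basis, at B3LYP-D3(BJ)/def2-SVP. Where along its path does each one sit? The transition state is central in both paths. And how do the two bonds to H1 stand at those points? At the transition state of the one-seven hydrogen shift to ZZ-triene path, H1-C1 and H1-C3 are about equally far along, and H1-C1 and H1-C10 are about equally far along at the transition state of the one-five hydrogen shift to EZ-triene path. Set side by side, the two paths are about the same in the mean share of their change in bond order that the two forming and breaking bonds have made, the charge on H1 and the synchronicity, all at the transition state.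

What can still be told apart is the charge on the two carbons between which H1 moves. On the one-seven path these carbons show -0.36 e on C1 at the transition state of the one-seven hydrogen shift to ZZ-triene path and 0.00 e on C3. On the one-five path the pair is C1 and C10, with -0.38 e on C1 at the transition state of the one-five hydrogen shift to EZ-triene path and -0.22 e on C10.

A sceptic has one question left: how far does the gap hang on the level of the energies? The barrier in electronic energy above the reactant at its lowest located minimum at B3LYP-D3(BJ)/def2-SVP in the gas phase on the one-seven hydrogen shift to ZZ-triene path, 31.2 kcal/mol, is lower than that on the one-five hydrogen shift to EZ-triene path, 46.1 kcal/mol.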